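Start with what sits on the reacting atoms in the drawing: `FC(F)(F)c1ccc([C:5]#[CH:6])cc1.Cl[B:2](Cl)[Cl:4]>>FC(F)(F)c1ccc(/[C:5](=[CH:6]/[Cl:4])[B:2](Cl)Cl)cc1`. C5 and C6 are joined by a triple bond. C5 carries an aryl ring with a trifluoromethyl group in the para position, and its neighbour C6 carries only a hydrogen. B2 carries three chlorines, and you should keep your eye on one of them, Cl4. As drawn, from left to right, this step is a haloboration of an alkyne, boron and the halogen adding to one side over four centres. Two bonds form and one breaks: C5-B2 and C6-Cl4 form, B2-Cl4 breaks.

What would you guess from this alone? The forecaster reasoned that boron would act as the electrophile and the alkyne as the nucleophile. It reasoned that the trifluoromethyl group would drain electron density from the alkyne and push the barrier up. It thought that any positive character would sit on C6 with only a hydrogen to help it. The forecaster reasoned that the strength of boron as a Lewis acid would keep that barrier in check. The forecaster expected boron to begin bonding to C5 while B2-Cl4 was still intact, with the chlorine carried across to C6 only afterwards. It reasoned that these two events would be separated in time, so the path should run in two stages through a single transition state. The forecaster expected that transition state to be central.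

Walk the path with me now. Energies are given in electronic energy at B3LYP-D3(BJ)/def2-SVP in the gas phase, unless something else is named, and a barrier is counted from the complex of the two partners. Bond orders are Wiberg bond orders in the IAO basis and charges are IAO charges. Put your eye on C5-B2: 24% into the stretch of the path in which the bonds change, the electronic energy at B3LYP-D3(BJ)/def2-SVP in the gas phase stands at 20.3 kcal/mol above the complex of the two partners; C5-B2 is 2.01 Å long (bond order 0.35), C6-Cl4 is 2.66 Å long (0.03), B2-Cl4 is 1.83 Å long (0.98).

Where does the transition state lie? The transition state comes at 41% of the stretch of the path in which the bonds change. As for the position of that saddle point, the blind forecast that the transition state would be central holds: the three forming and breaking bonds have made 40% of their change in bond order at the transition state, on average: by that measure (under 40% early, over 60% late) it is central; where it lies on the way, in per cent of the stretch, is another measure.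

How high is the pass? The calculation finds a barrier in electronic energy above the complex of the two partners at ωB97M-V/def2-TZVP//B3LYP-D3(BJ)/def2-SVP in the gas phase that comes to 24.9 kcal/mol. Along the path itself you have a barrier in electronic energy above the complex of the two partners at B3LYP-D3(BJ)/def2-SVP in the gas phase that comes to 23.2 kcal/mol. The blind forecast of 16.0 kcal/mol for the barrier in electronic energy above the complex of the two partners at B3LYP-D3(BJ)/def2-SVP in the gas phase was 7.2 kcal/mol too low.

Do the bonds change together, or one after the other? Along the path C6-Cl4 lags behind C5-B2, and along the path C6-Cl4 and B2-Cl4 change together. How far apart do they lie on the stretch? C5-B2 is half changed at 32% of the stretch of the path in which the bonds change, C6-Cl4 is half changed at 53% of that stretch, and B2-Cl4 is half changed at 57% of that stretch. On timing at boron, the blind forecast that C5-B2 would change before B2-Cl4 along the path holds: along the path C5-B2 changes before B2-Cl4. The forecast that the path would run in two stages does not hold: along the path the bonds change in one stage.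

Now turn to B2-Cl4 and C6-Cl4: 98% into the stretch of the path in which the bonds change, the electronic energy at B3LYP-D3(BJ)/def2-SVP in the gas phase stands at 2.6 kcal/mol below the complex of the two partners; C5-B2 is 1.57 Å long (bond order 0.93), C6-Cl4 is 1.78 Å long (1.00), B2-Cl4 is 2.60 Å long (0.14). At 98% of that stretch the path is not yet at its end: the energy there lies 8.8 kcal/mol above the minimum at the product end of the path. The step has a reaction energy of -11.4 kcal/mol in electronic energy between the minima at the two ends of the path at B3LYP-D3(BJ)/def2-SVP in the gas phase.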